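`CC[N:4]=[N+:9]=[N-:3].N#C[C:8](C#N)=[CH2:7]>>CC[N:4]1[N:9]=[N:3][CH2:7][C:8]1(C#N)C#N`

`Fc1cccc([N:4]=[N+:9]=[N-:3])c1.N#C[C:8](C#N)=[CH2:7]>>N#C[C:8]1(C#N)[N:4](c2cccc(F)c2)[N:9]=[N:3][CH2:7]1`

The two reactions shown share their class: either one, taken from left to right as drawn, is a 1,3-dipolar cycloaddition of an azide to an alkene.

One group separates the two reactions: the ethyl member has an ethyl group on N4 of the azide, and in the same place the 3-fluorophenyl member has a benzene ring bearing fluorine at the meta position relative to N4. The left-hand side of each reaction holds two separate molecules. One is the azide, a chain of three nitrogens running from N4 through N9 to N3, with a formal positive charge on N9 and a formal negative charge on N3. The other is the alkene, in which a methylene end, C7, is double-bonded to C8, and C8 bears two cyano groups. The right-hand side of each reaction holds one molecule, with every atom of the left-hand side still present. Its five-membered ring runs through N4, N9, N3, C7 and C8. Two new bonds close that ring: N4-C8 forms and N3-C7 forms. N4-N9 drops to a single bond, and C8-C7 drops to a single bond. The formal charges on N9 and N3 are gone. The changed group stands directly on N4 on both sides, so it sits on an atom whose bonds change. On the left-hand side, N4 is the end of the azide chain; on the right-hand side, it is a ring nitrogen bonded to N9 and C8.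

Reactants and products keep the structures optimised at B3LYP-D3(BJ)/def2-SVP, at whichever level their energy is computed; the reaction energies compared are electronic ones, for the gas phase; either member's reaction energy is a difference between the separate, relaxed molecules of the two sides: right-hand side less left-hand side; lower means further towards the negative; at 1.0 kcal/mol or less apart, two reaction energies are too close to call.

Taken at B3LYP-D3(BJ)/def2-SVP, the reaction energy is -19.7 kcal/mol in the ethyl member's case and -16.3 kcal/mol in the 3-fluorophenyl member's; the two differ by 3.4 kcal/mol, with the ethyl member the lower.

At B3LYP-D3(BJ)/def2-TZVP, -13.5 kcal/mol is computed as the reaction energy of the ethyl member, -10.0 kcal/mol as that of the 3-fluorophenyl member, so that the ethyl member lies 3.5 kcal/mol lower.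

Run the 3-fluorophenyl member's reaction forwards and the ethyl member's backwards, on paper: the energy of that exchange is the 3-fluorophenyl member's reaction energy less the ethyl member's.

From B3LYP-D3(BJ)/def2-SVP to B3LYP-D3(BJ)/def2-TZVP, +6.2 kcal/mol is the shift of the ethyl member's reaction energy and +6.3 kcal/mol that of the 3-fluorophenyl member's; that takes the difference from +3.4 kcal/mol to +3.5 kcal/mol: a change of 0.1 kcal/mol.

In this class, where 837 pairs of 758 reactions are counted, one reaction energy shifts by 6.8 kcal/mol and a pair's difference by 0.5 kcal/mol (median sizes); in eight pairs out of ten the difference changes by 1.0 kcal/mol at most; for the 574 pairs that can be ranked at B3LYP-D3(BJ)/def2-SVP, the ranking at B3LYP-D3(BJ)/def2-TZVP is the same in 490, reversed in 1 and too close to call in 83; the pairs counted for the class include this pair.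

If a further pair from the class is to be judged, carry the difference at B3LYP-D3(BJ)/def2-SVP over unchanged; eight times out of ten the difference at B3LYP-D3(BJ)/def2-TZVP lies within 1.0 kcal/mol of that; in 490 of the 574 ranked pairs the lower member stays the same; for a single reaction energy the median shift is 6.8 kcal/mol: at least twice a difference's 0.5 kcal/mol; whether either level is right in itself, these counts do not say.

The rule, applied to this pair, misses by 0.1 kcal/mol, within the 1.0 kcal/mol allowed; and the ethyl member keeps the lower reaction energy from B3LYP-D3(BJ)/def2-SVP to B3LYP-D3(BJ)/def2-TZVP.

How often such an estimate holds was counted on some computed cases of the class; for further cases it may hold less often.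

B3LYP-D3(BJ)/def2-TZVP puts the reaction energies too high: on the same geometries ωB97M-V/def2-TZVP gives -24.1 kcal/mol for the ethyl member and -20.2 kcal/mol for the 3-fluorophenyl member.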